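Look at the two dienes as drawn: `C/[CH:5]=[CH:7]/[CH:2]=[CH:1]/C#N` carries a cyano group on C1, `C/[CH:5]=[CH:7]/[CH:2]=[CH:1]/OC` carries a methoxy group on C1, and both have a methyl group on C5. Their partner is the same aldehyde, `[O:4]=[CH:6]C(F)(F)F`, with a trifluoromethyl group on the carbonyl carbon C6. The one change sits directly on a reacting atom: C1 takes the new bond to the aldehyde oxygen, C1-O4, while C5 takes the new bond to the carbonyl carbon, C5-C6. Two bonds form, a ring of six atoms closes, and C7-C2 rises to a double bond, while C1-C2, C5-C7 and C6-O4 drop to single bonds.

The forecaster reasoned that the trifluoromethyl group would make the aldehyde a strongly electrophilic partner that wants electron density at C6. It reasoned that the methoxy group on C1 would push electron density to C5, the atom that attacks C6. The cyano group was thought to drain the diene, and the forecaster judged that pair to be mismatched. The forecaster expected the methoxy member to have the lower barrier, and it guessed at the size of the gap between the two.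

Unless something else is named, an energy here is an electronic energy at ωB97M-V/def2-TZVP on geometries from B3LYP-D3(BJ)/def2-SVP in the gas phase, and a barrier is counted from the separated molecules. The blind forecast that the methoxy member would have the lower barrier holds: the barrier in electronic energy above the separated molecules at ωB97M-V/def2-TZVP//B3LYP-D3(BJ)/def2-SVP in the gas phase for the methoxy member, 10.2 kcal/mol, is lower than that for the cyano member, 22.3 kcal/mol. As to the size of the separation, the blind forecast of 6.0 kcal/mol for the gap by which the methoxy member would lie below the other, both barriers taken in electronic energy above the separated molecules at ωB97M-V/def2-TZVP//B3LYP-D3(BJ)/def2-SVP in the gas phase, came out 6.1 kcal/mol too small. Going from the methoxy group to the cyano group on C1, the barrier in electronic energy above the separated molecules at ωB97M-V/def2-TZVP//B3LYP-D3(BJ)/def2-SVP in the gas phase of the cyano member lies 12.1 kcal/mol above that of the methoxy member. For comparison, the barrier in electronic energy above the separated molecules at B3LYP-D3(BJ)/def2-SVP in the gas phase for the cyano member, 16.5 kcal/mol, is higher than that for the methoxy member, 4.5 kcal/mol.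

At the transition state of each member the reacting atoms form a ring of six atoms, endo in both. The changed group stands on C1. The next bond to ask about is C1-O4. For how far a bond has come, by bond order is meant the Wiberg bond order in the IAO basis, at B3LYP-D3(BJ)/def2-SVP. In the calculation, the share of its change in bond order that C1-O4 has made at the transition state of the cyano member, 33%, is larger than that at the transition state of the methoxy member, 24%. As a distance, C1-O4 at the transition state of the methoxy member, 2.18 Å, is longer than that bond at the transition state of the cyano member, 2.08 Å.

At the methyl end of the diene, the bond to ask about is C5-C6. The share of its change in bond order that C5-C6 has made at the transition state of the methoxy member, 48%, and that at the transition state of the cyano member, 51%, are about the same. For its length, C5-C6 at the transition state of the cyano member, 1.96 Å, is shorter than that bond at the transition state of the methoxy member, 2.00 Å. Inside the methoxy member, at the transition state of the methoxy member, C1-O4 is less advanced than C5-C6. On the path as a whole, the transition state of the methoxy member is early, and the transition state of the cyano member is central. With the ring closed at the end of the step, the reaction energy in electronic energy between the separate, relaxed molecules of the two sides at ωB97M-V/def2-TZVP//B3LYP-D3(BJ)/def2-SVP in the gas phase for the methoxy member, -35.2 kcal/mol, is lower than that for the cyano member, -25.8 kcal/mol.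

Does the C1-O4 distance at the transition state go along with the barrier?

In this pair the lower barrier in electronic energy above the separated molecules at ωB97M-V/def2-TZVP//B3LYP-D3(BJ)/def2-SVP in the gas phase goes with the longer C1-O4 distance at the transition state.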